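Student: When somebody quotes the barrier of this cycloaddition, which number do they mean?

Tutor: Begin with the drawn structures. The diene `C/[CH:5]=[CH:2]/[CH:6]=[CH:3]/Cl` carries a methyl group on C5 and a chlorine on C3, its two terminal carbons. The alkene `[CH2:7]=[CH:4]C(=O)NC` bears the methylamide carbonyl on C4, while C7 is a plain methylene end. C5-C4 forms and C3-C7 forms, and the product `CNC(=O)[C@@H]1C[C@H](Cl)C=C[C@@H]1C` holds a ring of six carbons. The approach is endo, and the reacting atoms make a ring of six atoms at the saddle point.

From the structures alone, the forecaster reasoned that the amide would be a weaker partner than an ester or an aldehyde. It thought that the methyl group and the chlorine should help the diene only slightly. The forecaster argued that both terminal substituents would slow the addition, so it expected a climb somewhat above that of an ordinary acrylate case. For the reaction energy the forecaster reasoned that trading two pi bonds for two sigma bonds should release much energy, and that ring substitution and lost diene conjugation would trim it slightly.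

Now the energies need a convention: what follows is electronic energy at ωB97M-V/def2-TZVP on geometries from B3LYP-D3(BJ)/def2-SVP in the gas phase wherever nothing else is named, with each barrier counted from the separated molecules. In that convention the saddle point stands at a barrier of 17.6 kcal/mol in electronic energy above the separated molecules at ωB97M-V/def2-TZVP//B3LYP-D3(BJ)/def2-SVP in the gas phase. Concerning this height, the blind forecast of 21.0 kcal/mol for the barrier in electronic energy above the separated molecules at ωB97M-V/def2-TZVP//B3LYP-D3(BJ)/def2-SVP in the gas phase lies 3.4 kcal/mol over the calculated value. The product side lies at a -45.3 kcal/mol reaction energy in electronic energy between the separate, relaxed molecules of the two sides at ωB97M-V/def2-TZVP//B3LYP-D3(BJ)/def2-SVP in the gas phase. The blind forecast of -33.0 kcal/mol for the reaction energy in electronic energy between the separate, relaxed molecules of the two sides at ωB97M-V/def2-TZVP//B3LYP-D3(BJ)/def2-SVP in the gas phase lies 12.3 kcal/mol over the calculated value.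

The second question is where the count begins. The two partners can meet in a complex, and from there the calculation finds a barrier of 20.4 kcal/mol in electronic energy above the complex of the two partners at ωB97M-V/def2-TZVP//B3LYP-D3(BJ)/def2-SVP in the gas phase. At the level of the geometries themselves, counted from the complex of the two partners the barrier in electronic energy at B3LYP-D3(BJ)/def2-SVP in the gas phase is 4.4 kcal/mol higher than counted from the separated molecules. One caution: in a basis of this size each partner borrows the other's basis functions once the two are close, which lowers the complex and the transition state by a few kcal/mol against the separated molecules (basis-set superposition).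

The third question is the level of theory: with the saddle point and the minima on both sides kept as optimised at B3LYP-D3(BJ)/def2-SVP, the barrier in electronic energy above the separated molecules in the gas phase comes to 10.6 kcal/mol at B3LYP-D3(BJ)/def2-SVP, 23.3 kcal/mol at B3LYP/6-31G(d), 17.4 kcal/mol at ωB97X-D/6-311+G(d,p) and 17.6 kcal/mol at ωB97M-V/def2-TZVP. Set against the geometry's own level, going from B3LYP-D3(BJ)/def2-SVP to B3LYP/6-31G(d)//B3LYP-D3(BJ)/def2-SVP, in electronic energy in the gas phase, raises the barrier, counted from the separated molecules, by 12.7 kcal/mol. Likewise, going from B3LYP-D3(BJ)/def2-SVP to ωB97X-D/6-311+G(d,p)//B3LYP-D3(BJ)/def2-SVP, in electronic energy in the gas phase, raises the barrier, counted from the separated molecules, by 6.7 kcal/mol.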